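Which of the two new bonds has come further when this pair reaches its transition state? We write the step on the board: `C[C-:4](C)[N+:8]#[CH:3].C[C:5](C)=[N:2]CC#N>>C[C:4]1(C)[N:8]=[CH:3][C:5](C)(C)[N:2]1CC#N`. As drawn, from left to right, this step is a 1,3-dipolar cycloaddition of a nitrile ylide to an imine. Partner A is `[CH:3]#[N+:8][C-:4](C)C`, which bears C3, C4 and N8, and partner B is `C[C:5](C)=[N:2]CC#N`, which bears N2 and C5.

Let us read the drawing atom by atom. In partner A, C3 is the terminal carbon and carries one hydrogen, N8 carries the formal positive charge, and C4 carries the formal negative charge and two methyl groups. In partner B, C5 carries two methyl groups and a double bond to N2, and N2 carries the cyanomethyl group. Two bonds form, C3-C5 and C4-N2, while C5-N2 drops to a single bond and C3-N8 drops from a triple to a double bond. The product, `CC1(C)C=NC(C)(C)N1CC#N`, contains a five-membered ring.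

That leaves us with several open questions. Which partner gives electrons? How far has each bond come at the saddle point? Does the path pause at an intermediate? How high is the climb?

We start with the frontier orbitals: the gap from the HOMO of partner A to the LUMO of partner B at B3LYP-D3(BJ)/def2-SVP, 4.6 eV, is smaller than the gap from the HOMO of partner B to the LUMO of partner A at B3LYP-D3(BJ)/def2-SVP, 7.0 eV. One convention for what comes next: bond orders are Wiberg bond orders in the IAO basis and charges are IAO charges, at B3LYP-D3(BJ)/def2-SVP. Partner A has given up 0.26 e of charge at the transition state, and partner B has taken up 0.26 e of charge at the transition state.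

Now we look at the saddle point itself. The optimised structure has C3-C5 at 2.11 Å and C4-N2 at 2.57 Å at the transition state, on the way to a C3-C5 distance of 1.52 Å at the product end of the path and a C4-N2 distance of 1.48 Å. In bond order, we find C3-C5 with a bond order of 0.38 at the transition state and C4-N2 with a bond order of 0.17. Two of the bonds present from the start stand at C5-N2 with a bond order of 1.52 and N8-C4 with a bond order of 1.50. C3-C5 has covered 39% of the way to its product bond order, and C4-N2 has covered 18% of the way to its product bond order. At the transition state, C3-C5 is further along than C4-N2.

Where does this point lie between the two ends? On average the two forming bonds stand at 28% of their change in bond order at the transition state, and the transition state is early. And the question of a stop along the way? The path runs in one stage.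

We turn to the energies, and what follows is electronic energy at PBE0-D3(BJ)/def2-TZVP on geometries from B3LYP-D3(BJ)/def2-SVP in the gas phase, with each barrier counted from the separated molecules, wherever nothing else is named. For the climb, the calculation gives a barrier of 1.1 kcal/mol in electronic energy above the separated molecules at PBE0-D3(BJ)/def2-TZVP//B3LYP-D3(BJ)/def2-SVP in the gas phase. We can also take the complex of the two partners as our zero, and then we have a barrier of 8.7 kcal/mol in electronic energy above the complex of the two partners at PBE0-D3(BJ)/def2-TZVP//B3LYP-D3(BJ)/def2-SVP in the gas phase. The step closes with a reaction energy that comes to -63.5 kcal/mol in electronic energy between the separate, relaxed molecules of the two sides at PBE0-D3(BJ)/def2-TZVP//B3LYP-D3(BJ)/def2-SVP in the gas phase.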